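A: At the reactant end of the path every bond stands as drawn on the left of this reaction: `C/[C:7](=[CH:8]/[C:1](c1ccc(C#N)cc1)=[O:2])[O:5][CH:6]=O>>C[C:7](/[CH:8]=[C:1](/c1ccc(C#N)cc1)[O:2][CH:6]=O)=[O:5]`.

A: The step drawn here, read from left to right, is a 1,5-shift of an acyl group between the two oxygens of an enol ester of a 1,3-dicarbonyl compound.

B: Read the left side for me, atom by atom.

A: C7 carries a methyl group and O5, and it is double-bonded to C8. C8 is joined to C1. C1 carries O2 as a carbonyl oxygen, along with a benzene ring that bears a cyano group. O5 is bonded to C6, the carbon of a formyl group.

B: Now the right side.

A: The formyl group is bonded through C6 to O2. O5 is a carbonyl oxygen on C7, which still carries its methyl group, and C1 is double-bonded to C8.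

B: Name the bonds that change, then.

A: O2-C6 forms and O5-C6 breaks. As drawn, C1-C8 rises to a double bond and C7-O5 rises to a double bond. O2-C1 drops to a single bond, and C8-C7 drops to a single bond.

B: The benzene ring and the cyano group stand in none of these bonds. Give me the conventions for the path.

A: Energies are given in electronic energy at B3LYP-D3(BJ)/def2-SVP in the gas phase, unless something else is named, and a barrier is counted from the minimum at the reactant end of the path. Bond orders are Wiberg bond orders in the IAO basis and charges are IAO charges.

B: Which atoms do we watch?

A: The atoms to watch are C6, O2 and O5. 25% into the stretch of the path in which the bonds change, the electronic energy at B3LYP-D3(BJ)/def2-SVP in the gas phase stands at 4.7 kcal/mol above the minimum at the reactant end of the path; O2-C6 is 2.09 Å long (bond order 0.16), O5-C6 is 1.43 Å long (0.87).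

B: Where does the transition state lie?

A: The transition state comes at 54% of the stretch of the path in which the bonds change, and judged by how far the bond changes have come, the transition state is central.

B: How high is the barrier?

A: The calculation gives a barrier in electronic energy above the minimum at the reactant end of the path at B3LYP-D3(BJ)/def2-SVP in the gas phase that comes to 10.6 kcal/mol. Beside it the calculation has a barrier in electronic energy above the minimum at the reactant end of the path at ωB97M-V/def2-TZVP//B3LYP-D3(BJ)/def2-SVP in the gas phase that comes to 11.9 kcal/mol. The path runs in one stage.

B: How do O2-C6 and O5-C6 stand beyond the transition state?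

A: 75% into the stretch of the path in which the bonds change, the electronic energy at B3LYP-D3(BJ)/def2-SVP in the gas phase stands at 6.1 kcal/mol above the minimum at the reactant end of the path; O2-C6 is 1.47 Å long (bond order 0.81), O5-C6 is 2.01 Å long (0.21). The point at 75% of that stretch is not the path's end: its energy stands 5.7 kcal/mol above the minimum at the product end of the path. The calculation finds a 0.4 kcal/mol reaction energy in electronic energy between the minima at the two ends of the path at B3LYP-D3(BJ)/def2-SVP in the gas phase.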